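Let us begin with what stands on the board: `C[C:9](=[CH2:8])[CH2:3][S@@:1](C)=[N:6]C(=O)c1cc(F)cc(F)c1>>C[C:9]([CH2:8][N:6](C(=O)c1cc(F)cc(F)c1)[S:1]C)=[CH2:3]`. S1 carries a methyl group and a double bond to N6. N6 carries a benzoyl group with two fluorine atoms on its ring. C3 is a methylene group between S1 and C9, and C9 bears a methyl group and a double bond to the methylene end C8. Comparing the two sides, we see that C8-N6 forms and C3-S1 breaks, while C9-C3 rises to a double bond and C8-C9 and S1-N6 each drop to a single bond.

The step drawn here, read from left to right, is a [2,3] rearrangement of an allyl sulfilimine to an N-allyl sulfenamide.

How high is the barrier of this step? Which number do we mean when we say "the barrier"? How far does that number move with the kind of energy, the level and the medium?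

We need a starting convention: what follows is electronic energy at ωB97M-V/def2-TZVP on geometries from B3LYP-D3(BJ)/def2-SVP in the gas phase, with each barrier counted from the reactant at its lowest located minimum, wherever nothing else is named. On that footing the step has a barrier of 26.0 kcal/mol at ωB97M-V/def2-TZVP//B3LYP-D3(BJ)/def2-SVP in the gas phase, in electronic energy, above the reactant at its lowest located minimum.

Now we walk from one kind of energy to the next on the same saddle point. Zero-point motion comes in, and the step has a barrier of 24.8 kcal/mol at ωB97M-V/def2-TZVP//B3LYP-D3(BJ)/def2-SVP in the gas phase, in electronic energy with zero-point energy, above the reactant at its lowest located minimum. The enthalpy of activation is the difference in enthalpy between the saddle point and the reactant, the heat that goes in at constant pressure to reach the saddle point. For our saddle point the calculation finds a barrier of 24.7 kcal/mol at ωB97M-V/def2-TZVP//B3LYP-D3(BJ)/def2-SVP in the gas phase, in enthalpy, above the reactant at its lowest located minimum. Free energy comes next, with a barrier of 25.4 kcal/mol at ωB97M-V/def2-TZVP//B3LYP-D3(BJ)/def2-SVP in the gas phase, in free energy (harmonic, 1 atm), above the reactant at its lowest located minimum. The treatment of the low modes is the next choice, and it brings a barrier of 24.9 kcal/mol at ωB97M-V/def2-TZVP//B3LYP-D3(BJ)/def2-SVP in the gas phase, in free energy (low modes after Grimme, 1 atm), above the reactant at its lowest located minimum. For the standard state we have a barrier of 25.4 kcal/mol at ωB97M-V/def2-TZVP//B3LYP-D3(BJ)/def2-SVP in the gas phase, in free energy (harmonic, 1 M), above the reactant at its lowest located minimum and a barrier of 24.9 kcal/mol at ωB97M-V/def2-TZVP//B3LYP-D3(BJ)/def2-SVP in the gas phase, in free energy (low modes after Grimme, 1 M), above the reactant at its lowest located minimum.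

We repeat part of the walk at the level that made the geometries. Going from electronic energy to enthalpy at B3LYP-D3(BJ)/def2-SVP in the gas phase lowers the barrier, counted from the reactant at its lowest located minimum, by 1.3 kcal/mol. On the free-energy side, going from electronic energy to free energy (harmonic, 1 atm) at B3LYP-D3(BJ)/def2-SVP in the gas phase moves the barrier, counted from the reactant at its lowest located minimum, by 0.6 kcal/mol: the two values count as about the same. With the low modes and the standard state changed as well, going from electronic energy to free energy (low modes after Grimme, 1 M) at B3LYP-D3(BJ)/def2-SVP in the gas phase lowers the barrier, counted from the reactant at its lowest located minimum, by 1.1 kcal/mol.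

Next we hold the structures still and change the method. What does each level return? Keeping the structures of the saddle point and of the minima on both sides as B3LYP-D3(BJ)/def2-SVP gave them, the barrier in electronic energy above the reactant at its lowest located minimum in the gas phase is 15.0 kcal/mol at B3LYP-D3(BJ)/def2-SVP, 18.8 kcal/mol at B3LYP-D3(BJ)/def2-TZVP, 21.3 kcal/mol at M06-2X/6-31G(d), 21.9 kcal/mol at ωB97X-D/def2-SVP and 26.0 kcal/mol at ωB97M-V/def2-TZVP. We can take the shifts one at a time. In electronic energy in the gas phase, the change from B3LYP-D3(BJ)/def2-SVP to B3LYP-D3(BJ)/def2-TZVP//B3LYP-D3(BJ)/def2-SVP raises the barrier, counted from the reactant at its lowest located minimum, by 3.8 kcal/mol. Next, in electronic energy in the gas phase, the change from B3LYP-D3(BJ)/def2-SVP to M06-2X/6-31G(d)//B3LYP-D3(BJ)/def2-SVP raises the barrier, counted from the reactant at its lowest located minimum, by 6.3 kcal/mol. The third case is this: in electronic energy in the gas phase, the change from B3LYP-D3(BJ)/def2-SVP to ωB97X-D/def2-SVP//B3LYP-D3(BJ)/def2-SVP raises the barrier, counted from the reactant at its lowest located minimum, by 6.9 kcal/mol.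

Last comes the medium, with two continuum models and two solvents. At B3LYP-D3(BJ)/def2-SVP, in electronic energy, a conductor-like polarizable continuum model of acetonitrile in place of the gas phase raises the barrier, counted from the reactant at its lowest located minimum, by 1.8 kcal/mol, and at B3LYP-D3(BJ)/def2-SVP, in electronic energy, the SMD (solvation model based on density) continuum model of acetonitrile in place of the gas phase raises the barrier, counted from the reactant at its lowest located minimum, by 1.4 kcal/mol. At B3LYP-D3(BJ)/def2-SVP, in electronic energy, a conductor-like polarizable continuum model of toluene in place of the gas phase raises the barrier, counted from the reactant at its lowest located minimum, by 1.1 kcal/mol, and at B3LYP-D3(BJ)/def2-SVP, in electronic energy, the SMD (solvation model based on density) continuum model of toluene in place of the gas phase moves the barrier, counted from the reactant at its lowest located minimum, by 0.6 kcal/mol: the two values count as about the same.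

Where does the step lead? The step has a reaction energy of -13.0 kcal/mol at ωB97M-V/def2-TZVP//B3LYP-D3(BJ)/def2-SVP in the gas phase, in electronic energy, between the minima at the two ends of the path. The path shows a reaction energy of -19.8 kcal/mol at B3LYP-D3(BJ)/def2-SVP in the gas phase, in electronic energy, between the minima at the two ends of the path.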